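First thought on seeing the structures: this step should be all about getting rid of two formal charges. The drawn step is `COC[N+:1]([B-:4](C)(C)[CH2:8][CH:5]=[CH2:6])=[CH2:9]>>COC[N:1]([B:4](C)C)[CH2:9][CH2:6][CH:5]=[CH2:8]`. The step drawn here, read from left to right, is a transfer of the allyl group from boron to the imine carbon within the adduct of an allylborane with an imine, over a ring of six, giving an aminoborane. In the reactant N1 carries the formal positive charge and is double-bonded to C9, while B4 carries the formal negative charge, two methyl groups and the allyl chain through C8. The methoxymethyl group stays on N1 on both sides. What must change: C6-C9 forms, C8-B4 breaks, C5-C8 rises to a double bond, C6-C5 drops to a single bond, and N1-C9 drops to a single bond. In the drawn product N1 and B4 carry no formal charge. The six atoms C9, N1, B4, C8, C5 and C6 make up the ring of the step, and at the saddle point they lie roughly as in the boat form of cyclohexane.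

The forecaster reasoned that the driving force should be large. It expected the product to gain a nitrogen-boron pi interaction and a strong new carbon-carbon bond, and it mistakenly expected only a weaker boron-carbon bond to be lost, when the carbon-nitrogen pi bond is lost too. The forecaster judged that an allyl group on a borate next to an imine carbon with a positive nitrogen should transfer easily. The boat form should add some energy on top of that easy transfer. The forecaster reasoned that a step this strongly exothermic and charge-neutralizing should have an early transition state. The forecaster pictured C6-C9 still long there, and it pictured C8-B4 stretched only modestly past its normal length.

Now the energies. What follows is electronic energy at ωB97M-V/def2-TZVP on geometries from B3LYP-D3(BJ)/def2-SVP in the gas phase wherever nothing else is named, with each barrier counted from the minimum at the reactant end of the path. The balance of the whole step comes to a reaction energy of -32.1 kcal/mol in electronic energy between the minima at the two ends of the path at ωB97M-V/def2-TZVP//B3LYP-D3(BJ)/def2-SVP in the gas phase. For the climb itself, the calculation gives an 11.5 kcal/mol barrier in electronic energy above the minimum at the reactant end of the path at ωB97M-V/def2-TZVP//B3LYP-D3(BJ)/def2-SVP in the gas phase. The blind forecast of 14.0 kcal/mol for the barrier in electronic energy above the minimum at the reactant end of the path at ωB97M-V/def2-TZVP//B3LYP-D3(BJ)/def2-SVP in the gas phase was 2.5 kcal/mol too high.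

On to the geometry of the saddle point. C8-B4 is the breaking bond: the optimised reactant has a C8-B4 distance of 1.67 Å at the reactant end of the path, and the optimised saddle point has a C8-B4 distance of 1.95 Å at the transition state. The forecast of 1.95 Å for C8-B4 was exactly right, which counts as a hit. C6-C9 is the forming bond. Its product geometry shows a C6-C9 distance of 1.54 Å at the product end of the path, and the saddle point structure shows a C6-C9 distance of 2.26 Å at the transition state. The forecast of 2.25 Å for C6-C9 was 0.01 Å too short, which counts as a hit.

Bond orders next: the bond orders are of Wiberg's kind, in the IAO basis and the charges are IAO charges, at B3LYP-D3(BJ)/def2-SVP. The two bonds that form and break stand at a bond order of 0.34 for C6-C9 at the transition state and a bond order of 0.56 for C8-B4. Along the allyl chain the same structure has a bond order of 1.32 for C5-C8 and a bond order of 1.54 for C6-C5. Around nitrogen it has a bond order of 1.48 for N1-C9 and a bond order of 0.93 for B4-N1. C6-C9 has made 34% of its change in bond order, and C8-B4 has made 35% of its change in bond order. The two forming and breaking bonds have made 35% of their change in bond order on average. As for the position of the saddle point on the path, the blind forecast that the transition state would be early holds: the transition state is early.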